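How high is the barrier for `C[SiH:2](C)[O:5]/[CH:1]=[CH:8]\[CH:3]=[N:9]\c1cccnc1>>C[SiH:2](C)[N:9](c1cccnc1)/[CH:3]=[CH:8]\[CH:1]=[O:5]`, and how much does that number depend on the level of theory?

N9-Si2 forms and O5-Si2 breaks. The silyl group, with its two methyl groups and its hydrogen, leaves O5 at one end of the chain and lands on N9 at the other end. Walk along that chain from O5 through C1, C8 and C3 to N9 and you count five atoms. The chain rearranges as well: C3-C8 rises to a double bond and C1-O5 rises to a double bond, while N9-C3 drops to a single bond and C8-C1 drops to a single bond. The pyridine ring stays on N9 on both sides.

The step drawn here, read from left to right, is a 1,5-shift of a silyl group from oxygen to nitrogen.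

Two questions are open from the drawing. How high is the saddle point between these two structures, and how far apart do the two sides lie? And what do those numbers become at other levels? The saddle point and the minima on both sides were optimised at B3LYP-D3(BJ)/def2-SVP, and every other level here is a single point on those geometries. The level is B3LYP-D3(BJ)/def2-SVP in the gas phase and the energies are given in electronic energy, unless something else is named; a barrier is counted from the reactant at its lowest located minimum.

For this step the calculation gives a barrier in electronic energy above the reactant at its lowest located minimum at B3LYP-D3(BJ)/def2-SVP in the gas phase that comes to 7.9 kcal/mol. Between the two sides stands a reaction energy in electronic energy between the separate, relaxed molecules of the two sides at B3LYP-D3(BJ)/def2-SVP in the gas phase that comes to 2.9 kcal/mol.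

Now take the single points one by one. Here the step has a barrier in electronic energy above the reactant at its lowest located minimum at M06-2X/6-311+G(d,p)//B3LYP-D3(BJ)/def2-SVP in the gas phase that comes to 8.7 kcal/mol. The two sides are separated by a reaction energy in electronic energy between the separate, relaxed molecules of the two sides at M06-2X/6-311+G(d,p)//B3LYP-D3(BJ)/def2-SVP in the gas phase that comes to 2.8 kcal/mol. In electronic energy in the gas phase, the change from B3LYP-D3(BJ)/def2-SVP to M06-2X/6-311+G(d,p)//B3LYP-D3(BJ)/def2-SVP moves the barrier, counted from the reactant at its lowest located minimum, by 0.8 kcal/mol, which counts as about the same.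

What does PBE0-D3(BJ)/def2-SVP give for this saddle point? On those geometries the step has a barrier in electronic energy above the reactant at its lowest located minimum at PBE0-D3(BJ)/def2-SVP//B3LYP-D3(BJ)/def2-SVP in the gas phase that comes to 5.9 kcal/mol. For the two sides it has a reaction energy in electronic energy between the separate, relaxed molecules of the two sides at PBE0-D3(BJ)/def2-SVP//B3LYP-D3(BJ)/def2-SVP in the gas phase that comes to 1.5 kcal/mol. In electronic energy in the gas phase, the change from B3LYP-D3(BJ)/def2-SVP to PBE0-D3(BJ)/def2-SVP//B3LYP-D3(BJ)/def2-SVP lowers the barrier, counted from the reactant at its lowest located minimum, by 2.1 kcal/mol.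

One single point remains. On the same geometries the computed step now has a barrier in electronic energy above the reactant at its lowest located minimum at ωB97X-D/def2-TZVP//B3LYP-D3(BJ)/def2-SVP in the gas phase that comes to 8.8 kcal/mol. Its two sides stand apart by a reaction energy in electronic energy between the separate, relaxed molecules of the two sides at ωB97X-D/def2-TZVP//B3LYP-D3(BJ)/def2-SVP in the gas phase that comes to 3.6 kcal/mol. In electronic energy in the gas phase, the change from B3LYP-D3(BJ)/def2-SVP to ωB97X-D/def2-TZVP//B3LYP-D3(BJ)/def2-SVP moves the barrier, counted from the reactant at its lowest located minimum, by 0.9 kcal/mol, which counts as about the same.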